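Which end of this alkyne bonds to which end of this nitrone, and how high is the barrier each way?

Let us take it slowly and begin with the drawings. The nitrone is `CC(=O)/[CH:5]=[N+:7](/C)[O-:8]`. C5 carries an acetyl group and one hydrogen, and it is double-bonded to N7. N7 carries a methyl group and the positive formal charge, and O8 on N7 carries the negative one. The alkyne is `C[C:2]#[C:4]c1ccccn1`. C2 carries a methyl group, and C4 carries a pyridyl ring, joined through the carbon beside the ring nitrogen.

So there is a fork, with two ways to lay one molecule on the other. Path 2 is drawn as `CC(=O)/[CH:5]=[N+:7](/C)[O-:8].C[C:2]#[C:4]c1ccccn1>>CC(=O)[C@@H:5]1[N:7](C)[O:8][C:2](C)=[C:4]1c1ccccn1`. Here C5-C4 forms and O8-C2 forms, and the pyridyl-bearing carbon ends up bonded to the acetyl-bearing carbon. Path 1 is drawn as `CC(=O)/[CH:5]=[N+:7](/C)[O-:8].C[C:2]#[C:4]c1ccccn1>>CC(=O)[C@H:5]1[N:7](C)[O:8][C:4](c2ccccn2)=[C:2]1C`. Here C5-C2 forms and O8-C4 forms, and the pyridyl-bearing carbon ends up on oxygen. Either way two bonds form, and a ring of five atoms closes: C5, N7, O8 and the two alkyne carbons. C5-N7 drops to a single bond, and the triple bond of the alkyne becomes a double bond in the new ring.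

From these drawings the forecaster reasoned that the acetyl group would make C5 the most electrophilic end of the dipole. It reasoned that the pyridyl ring would draw density toward itself and, mistakenly, that this would leave C2 as the better nucleophilic site; such a pull in fact makes C2 the electrophilic end of the alkyne. From that mistaken premise the forecaster argued that pairing C5 with C2 should favour path 1. It thought that the pyridyl ring would press against the acetyl group on path 2, while the methyl group would sit there on path 1. The forecaster expected that a pyridyl ring on the oxygen side would stay flat and conjugated with the developing double bond. The forecaster expected that path 1 would have the lower barrier by a clear margin.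

For the energies that come next, the level is ωB97M-V/def2-TZVP//B3LYP-D3(BJ)/def2-SVP in the gas phase, the energies are given in electronic energy and a barrier is counted from the separated molecules, unless something else is named. The blind forecast that path 1 would have the lower barrier does not hold: the barrier in electronic energy above the separated molecules at ωB97M-V/def2-TZVP//B3LYP-D3(BJ)/def2-SVP in the gas phase on path 2, 9.5 kcal/mol, is lower than that on path 1, 12.1 kcal/mol. On the size of the gap, the blind forecast of 2.5 kcal/mol for the gap by which path 1 would lie below the other, both barriers taken in electronic energy above the separated molecules at ωB97M-V/def2-TZVP//B3LYP-D3(BJ)/def2-SVP in the gas phase, came out 5.1 kcal/mol too large.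

Now follow each path to its transition state. On both paths the reacting atoms form a ring of five atoms there, and the acetyl group is s-trans, with its oxygen on the side of its bond to C5 away from the double bond C5-N7. The optimised structure of path 2 has C5-C4 at 2.19 Å and O8-C2 at 2.05 Å at the transition state of path 2. Path 1 has C5-C2 at 2.11 Å and O8-C4 at 2.13 Å at the transition state of path 1.

To see how far each new bond has come, turn to bond orders: bond orders are Wiberg bond orders in the IAO basis, at B3LYP-D3(BJ)/def2-SVP. On path 2, C5-C4 has covered 32% of the way to its product bond order at the transition state of path 2, and O8-C2 has covered 32% of the way to its product bond order. On path 1, C5-C2 has covered 39% of the way to its product bond order at the transition state of path 1, and O8-C4 has covered 29% of the way to its product bond order. The transition state is early in both paths.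

With the geometries in hand, put the two barriers side by side. The barrier in electronic energy above the separated molecules at ωB97M-V/def2-TZVP//B3LYP-D3(BJ)/def2-SVP in the gas phase of path 1 lies 2.6 kcal/mol above that of path 2. In the calculation, path 2 is favoured over path 1, of the paths computed. At the product end of the two paths, the reaction energy in electronic energy between the separate, relaxed molecules of the two sides at ωB97M-V/def2-TZVP//B3LYP-D3(BJ)/def2-SVP in the gas phase on path 2, -54.8 kcal/mol, is lower than that on path 1, -51.2 kcal/mol. Finally, a second pair of barriers: the barrier in electronic energy above the separated molecules at B3LYP-D3(BJ)/def2-SVP in the gas phase on path 2, 6.0 kcal/mol, is lower than that on path 1, 7.6 kcal/mol.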